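`CO[c:8]1o[cH:6][cH:7][cH:4]1.C1COC([CH:5]=[O:9])O1`

The bonds to make are C8-C5 and C6-O9, in this reaction: `CO[c:8]1o[cH:6][cH:7][cH:4]1.C1COC([CH:5]=[O:9])O1>>CO[C@:8]12O[C@H:6]([CH:7]=[CH:4]1)[O:9][C@H:5]2C1OCCO1`. No bond has to break outright. C8 is the furan carbon that carries the methoxy group, and C6 is the ring carbon on the other side of the furan oxygen. C5 is the aldehyde carbon on the dioxolane ring, and O9 is its oxygen. As the new bonds form, C5-O9 drops to a single bond, C8-C4 and C7-C6 drop to single bonds, and C4-C7 rises to a double bond. The furan oxygen stays bonded to C8 and C6. In the product, C8, C4, C7, C6, O9 and C5 make up a new six-membered ring. The calculated transition state has its reacting atoms in a ring of six atoms, and it is exo.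

As drawn, from left to right, this step is a hetero-Diels-Alder reaction of a diene with a heterodienophile.

My questions are plain ones. How high is the climb? One saddle point can be quoted as several barriers, all correct, so how far does the figure move from one kind of energy to the next? And where does the step end?

The setting, unless another is named: electronic energy, ωB97M-V/def2-TZVP//B3LYP-D3(BJ)/def2-SVP, the gas phase, with a barrier measured from the separated molecules. On that footing, the calculation puts the saddle point at a 21.6 kcal/mol barrier in electronic energy above the separated molecules at ωB97M-V/def2-TZVP//B3LYP-D3(BJ)/def2-SVP in the gas phase. That is the bare figure, the one to start from.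

The first correction is zero-point energy, which gives a 23.3 kcal/mol barrier in electronic energy with zero-point energy above the separated molecules at ωB97M-V/def2-TZVP//B3LYP-D3(BJ)/def2-SVP in the gas phase. Going from electronic energy to electronic energy with zero-point energy at B3LYP-D3(BJ)/def2-SVP in the gas phase raises the barrier, counted from the separated molecules, by 1.7 kcal/mol.

Enthalpy is next on my list, and here the saddle point comes at a 22.5 kcal/mol barrier in enthalpy above the separated molecules at ωB97M-V/def2-TZVP//B3LYP-D3(BJ)/def2-SVP in the gas phase. Going from electronic energy to enthalpy at B3LYP-D3(BJ)/def2-SVP in the gas phase moves the barrier, counted from the separated molecules, by 0.9 kcal/mol: the two values count as about the same.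

Then comes free energy, where the harmonic treatment gives a 37.5 kcal/mol barrier in free energy (harmonic, 1 atm) above the separated molecules at ωB97M-V/def2-TZVP//B3LYP-D3(BJ)/def2-SVP in the gas phase. Going from electronic energy to free energy (harmonic, 1 atm) at B3LYP-D3(BJ)/def2-SVP in the gas phase raises the barrier, counted from the separated molecules, by 15.9 kcal/mol.

Soft vibrations get a treatment of their own. The treatment of low modes after Grimme gives each vibration an entropy between that of a harmonic oscillator and that of a free rotor, closer to the rotor the softer the vibration, while zero-point energy and enthalpy stay harmonic. With that treatment, the saddle point comes at a 37.6 kcal/mol barrier in free energy (low modes after Grimme, 1 atm) above the separated molecules at ωB97M-V/def2-TZVP//B3LYP-D3(BJ)/def2-SVP in the gas phase.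

The remaining choice is the standard state, and I read it for both treatments. Switching it, the harmonic treatment gives a 35.6 kcal/mol barrier in free energy (harmonic, 1 M) above the separated molecules at ωB97M-V/def2-TZVP//B3LYP-D3(BJ)/def2-SVP in the gas phase. The same switch with the low-mode treatment gives a 35.7 kcal/mol barrier in free energy (low modes after Grimme, 1 M) above the separated molecules at ωB97M-V/def2-TZVP//B3LYP-D3(BJ)/def2-SVP in the gas phase.

That leaves the end of the path. The step has a reaction energy of 2.7 kcal/mol in electronic energy between the minima at the two ends of the path at ωB97M-V/def2-TZVP//B3LYP-D3(BJ)/def2-SVP in the gas phase. The geometry method gives a reaction energy of 8.6 kcal/mol in electronic energy between the minima at the two ends of the path at B3LYP-D3(BJ)/def2-SVP in the gas phase.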